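Begin with the ring of four carbon atoms in which the bonds change, and read it in the reaction as drawn: `O=[C:1]1[CH2:2][CH2:4][C@@H:9]1O>>O=[C:1]=[CH2:2].O[CH:9]=[CH2:4]`. In this step, as in every member of its class, two carbon-carbon bonds break and two carbon-carbon single bonds become double bonds; the members are steps that start from one molecule, all from two public data sets and recomputed here. The sorting looks at the changing bonds and at which of them share an atom, at nothing beyond in the molecule; the members hold up to 10 non-hydrogen atoms. What do you have in front of you? The reactant is a cyclobutanone with a hydroxy group on the ring. C1 is the carbonyl carbon. C1 is bonded to the methylene carbon C2, C2 to the methylene carbon C4, C4 to C9, and C9 back to C1. What does C9 carry? The hydroxy group and one hydrogen, and it is a stereocentre as drawn. Which bonds change? Take the two that break: C9-C1 breaks and C4-C2 breaks. Look at where they lie in the ring: they are opposite edges and share no atom. Now the other two edges. C9-C4 rises to a double bond, and C2-C1 rises to a double bond. Each of these edges joins one end of a broken bond to one end of the other. At the saddle point the reacting atoms form a ring of four atoms. What do you get at the product end? Two molecules in place of one: a ketene, in which C1 bears its oxygen and C2, a methylene end; and vinyl alcohol, in which C9 bears its hydroxy group, its hydrogen and C4, a methylene end. The stereocentre at C9 is gone. Both barriers count from the minimum at the reactant end of the path, at B3LYP-D3(BJ)/def2-SVP, with geometries and harmonic frequencies of that level, as an ideal gas at 298.15 K and 1 atm; in this class one molecule passes through the saddle point. To reach a free energy of activation the electronic barrier is corrected for zero-point energy, for thermal enthalpy and, through minus the temperature times its change, for entropy. For this step the calculation gives 47.2 kcal/mol in electronic energy and 45.5 kcal/mol in free energy: its correction is -1.7 kcal/mol. The class is counted over 63 steps: their median correction is -3.3 kcal/mol, and four in five of them fall between -5.0 kcal/mol and -1.7 kcal/mol; the step told here lies at the upper end of that range. With 3.3 kcal/mol taken off, the electronic barrier met the barrier in free energy within 1.7 kcal/mol in at least four of five counted steps; the same serves for a further step of the class. Checked on this step itself: 43.9 kcal/mol from the rule, 45.5 kcal/mol from the calculation, a distance of 1.6 kcal/mol, inside the margin.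

How often such an estimate holds was counted on some computed cases of the class; for further cases it may hold less often.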